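Start at the reactant end, with nothing taken on trust but the drawing: `COC[N:2]=[N+:6]=[N-:4].FC(F)(F)C[C:5]#[CH:8]>>COC[n:2]1[n:6][n:4][cH:8][c:5]1CC(F)(F)F`. As drawn, from left to right, this step is a 1,3-dipolar cycloaddition of an azide to an alkyne.

Read the left side atom by atom. In the azide `COC[N:2]=[N+:6]=[N-:4]`, N2 carries the methoxymethyl group and is joined to N6, N6 carries the formal positive charge and is joined to N4, and N4 carries the formal negative charge. So the three nitrogens form a chain with N6 in the middle. In the alkyne `FC(F)(F)C[C:5]#[CH:8]`, C5 and C8 share a triple bond; C8 carries a hydrogen, and C5 carries a methylene group that leads on to the trifluoromethyl group.

Now read the right side, atom by atom again. The product holds a five-membered ring of three nitrogens and two carbons. In that ring N2 is bonded to C5 and N4 to C8, and these are the two bonds that form. Each carbon of the triple bond pairs with one end of the nitrogen chain. N6 stays between N2 and N4, and C5 stays bonded to C8. The methoxymethyl group remains on N2, the methylene group remains on C5, and C8 keeps its hydrogen.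

A sceptic wants the terms fixed at the outset. Unless something else is named, barriers are counted from the complex of the two partners and given in electronic energy, in the gas phase, at B3LYP-D3(BJ)/def2-SVP. Likewise, by bond order is meant the Wiberg bond order in the IAO basis.

Take N2 and C5, and N4 and C8: how far apart do they stand on the way up? The point at 26% of the stretch of the path in which the bonds change has an electronic energy at B3LYP-D3(BJ)/def2-SVP in the gas phase of 20.0 kcal/mol above the complex of the two partners, with 2.24 Å for N2-C5 (bond order 0.22), 2.21 Å for N4-C8 (0.26).

Where does the transition state lie? The transition state lies at 29% of the stretch of the path in which the bonds change.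

How far have the two forming bonds come at that transition state? Early or late is judged here by the bond orders: on average the two forming bonds have come 22% of their way at the transition state (early under 40%, late over 60%), which makes it early; the place on the way, in per cent of the stretch, is a second measure.

How high does it stand? The calculation gives a barrier that comes to 20.2 kcal/mol in electronic energy above the complex of the two partners at B3LYP-D3(BJ)/def2-SVP in the gas phase. Beside it stands a barrier that comes to 23.5 kcal/mol in electronic energy above the complex of the two partners at ωB97M-V/def2-TZVP//B3LYP-D3(BJ)/def2-SVP in the gas phase.

Along the path the bonds change in one stage.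

Stay with N2-C5 and N4-C8 and press once more: what do these two bonds look like near the far side of the stretch? The point at 98% of the stretch of the path in which the bonds change has an electronic energy at B3LYP-D3(BJ)/def2-SVP in the gas phase of 53.3 kcal/mol below the complex of the two partners, with 1.46 Å for N2-C5 (bond order 1.16), 1.41 Å for N4-C8 (1.27). The point at 98% of that stretch is not the path's end: its energy stands 15.9 kcal/mol above the minimum at the product end of the path. The step comes with a -69.2 kcal/mol reaction energy in electronic energy between the minima at the two ends of the path at B3LYP-D3(BJ)/def2-SVP in the gas phase.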